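`[C-:3]#[O+:8].C[N:6](C)[C:9](=O)O`

In both reactions carbon monoxide, `[C-:3]#[O+:8]`, meets a dimethylamino carbonyl compound, and its carbon atom C3 is placed between the amine nitrogen N6 and the carbonyl carbon C9. The drawn structures give the bookkeeping. C3-C9 forms, N6-C3 forms, and N6-C9 breaks. C3, N6 and C9 make a three-membered ring at the saddle point, with O8 attached to C3 outside that ring. The two methyl groups on N6 and the carbonyl oxygen on C9 are common to both members.

The single change is the remaining group on C9. In the hydroxy member the partner is `C[N:6](C)[C:9](=O)O` and the product is `C[N:6](C)[C:3](=[O:8])[C:9](=O)O`. In the hydrazinyl member the partner is `C[N:6](C)[C:9](=O)NN` and the product is `C[N:6](C)[C:3](=[O:8])[C:9](=O)NN`. The varied group stands directly on an atom that gains one bond and gives up another. What does this exchange do to the height of the barrier? How far has each bond at C9 changed at the saddle point, what charge does C9 carry there, and where does the product lie in energy?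

For the energies a convention is needed: energies are given in electronic energy at B3LYP-D3/TZVP in the gas phase, unless something else is named, and a barrier is counted from the separate reactants, each as the data set optimised it on its own. The energies are the RGD1 data set's own, at B3LYP-D3/TZVP; the set assigned each saddle point to its reaction with a trained classifier and reports no path followed from any of them at a DFT level; bond orders and charges are ours, at B3LYP-D3(BJ)/def2-SVP on the data set's geometries. With the hydroxy group replaced by the hydrazinyl group, from the hydroxy member to the hydrazinyl member the barrier in electronic energy at B3LYP-D3/TZVP in the gas phase (above the separate reactants, each as the data set optimised it on its own) goes up by 1.1 kcal/mol, from 60.4 kcal/mol to 61.5 kcal/mol.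

The two saddle points are now set side by side, and for this charges are IAO charges and bond orders are Wiberg bond orders in the IAO basis, at B3LYP-D3(BJ)/def2-SVP on the data set's geometries. The varied group stands on C9. The bond to ask about next is C3-C9, the new bond at that atom, set against the other bond made to C3. In the computed bond orders, C3-C9 is further along than N6-C3 at the transition state of the hydroxy member, and at the transition state of the hydrazinyl member, C3-C9 is further along than N6-C3. The other changing bond at C9 is N6-C9, which breaks. Here at the transition state of the hydroxy member, N6-C9 is less advanced than C3-C9, and C3-C9 is further along than N6-C9 at the transition state of the hydrazinyl member. On the position of the saddle point between the two sides, the transition state is central in both members.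

Which quantities separate the two pictures? For several of them the calculation returns one finding: the two members are about the same in the mean share of their change in bond order that the three forming and breaking bonds have made, the charge on C3, the charge on N6 and the synchronicity, all at the transition state. The atom that bears the varied group is a separate matter: the charge on C9 at the transition state of the hydrazinyl member, 0.42 e, is more negative than that at the transition state of the hydroxy member, 0.52 e. The remaining question concerns the product side, where the reaction energy in electronic energy at B3LYP-D3/TZVP in the gas phase (between the molecules of the two sides, each as the data set optimised it on its own) for the hydrazinyl member, -14.1 kcal/mol, is lower than that for the hydroxy member, -3.7 kcal/mol.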